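`COC[CH:8]=[CH2:5].Fc1c(F)c(F)c([C:10](=[O:4])[O:9][OH:3])c(F)c1F`

The bonds to be made are C5-O3, C8-O3 and H3-O4, and the bonds to be broken are O3-H3 and O3-O9, in the reaction `COC[CH:8]=[CH2:5].Fc1c(F)c(F)c([C:10](=[O:4])[O:9][OH:3])c(F)c1F>>COC[C@H:8]1[CH2:5][O:3]1.Fc1c(F)c(F)c([C:10]([OH:4])=[O:9])c(F)c1F`.

The step drawn here, read from left to right, is an epoxidation of an alkene by a peracid (the Prilezhaev reaction).

What stands on the left? One molecule is allyl methyl ether. Its double bond joins C8 to C5; C5 is a methylene end with two hydrogens, and C8 carries one hydrogen and a methoxymethyl group. The other molecule is pentafluoroperoxybenzoic acid. A benzene ring with five fluorine atoms carries C10, which has a double bond to O4 and a single bond to O9. From O9 the chain runs on to O3 and ends at H3.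

What stands on the right? One molecule is an epoxide, a three-membered ring of two carbons and one oxygen. Its ring carbon C8 bears the methoxymethyl group and is drawn with one defined configuration. The other molecule is pentafluorobenzoic acid.

Where does O3 end up? It leaves O9 and bridges C5 and C8, and C5-C8 drops to a single bond.

Where does H3 end up? It passes from O3 to O4. At C10, O9-C10 rises to a double bond and C10-O4 drops to a single bond, which leaves a carboxylic acid group with the former H3 on O4.

The energies are electronic, in the gas phase; reaction energies are differences between the separate, relaxed molecules of the two sides; one set of geometries, optimised at B3LYP-D3(BJ)/def2-SVP, serves both levels.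

This step's reaction energy is -49.8 kcal/mol at B3LYP-D3(BJ)/def2-SVP and -51.4 kcal/mol at ωB97M-V/def2-TZVP, a shift of -1.6 kcal/mol.

Within the class, over 503 counted steps, the same change of level shifts the reaction energy by -2.0 kcal/mol in the median, by -2.8 kcal/mol to -1.4 kcal/mol in eight of ten; among those counted, this step lies inside that span.

With a further step of this class in hand, take 2.0 kcal/mol off its reaction energy at B3LYP-D3(BJ)/def2-SVP to estimate the one at ωB97M-V/def2-TZVP, with a margin of 0.8 kcal/mol, as far as that span reaches from the median; the margin is on the shift between the two levels alone, not on how accurate either level is.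

For this step the rule yields -49.8 kcal/mol less 2.0 kcal/mol, that is -51.8 kcal/mol, against -51.4 kcal/mol at ωB97M-V/def2-TZVP; the two values lie 0.4 kcal/mol apart, inside the margin.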